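What happens to the bonds in the step `C1(=C/c2ccc(cc2)NC[C:1]#[CH:4])/C(=O)NC(S1)=O.c1c(OC)ccc(c1)[N:9]=[N+:3]=[N-:7]>>C1(=O)NC(=O)/C(S1)=C\c1ccc(NC[c:1]2[cH:4][n:9](-c3ccc(OC)cc3)[n:3][n:7]2)cc1`, and how high is its barrier?

In the substrate, C4 is the terminal alkyne carbon and bears one hydrogen, while C1 is the internal alkyne carbon and bears a methylene group. That methylene group is bonded to an amine nitrogen on a benzene ring, and a sulfur-containing ring lies on the far side of that benzene ring. In the anisyl azide, N9 is bonded to the aryl ring, N3 is the central nitrogen and N7 is the terminal nitrogen. A methoxy group stands para to N9. Two bonds form, C4-N9 and C1-N7, and the product carries a triazole ring with the anisyl group on N9 and the methylene group on C1. In kind, the step is a cycloaddition of an azide to a terminal alkyne that gives the 1,4-triazole.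

The forecaster was given the structures, the bonds that change, the method and what was asked, but no number. The forecaster judged the alkyne essentially unactivated. The forecaster reasoned that the methylene group would insulate the triple bond from the distant ring system. The forecaster thought the methoxy group would do little for this alkyne. The forecaster argued that the cost would be mostly distortion, with the azide bending from linear and the alkyne bending at both carbons. The forecaster inferred its value for the barrier from that cost. The forecaster expected both forming bonds to be long at the saddle point. C4-N9 should be somewhat more advanced, because N9 would carry the larger coefficient in the azide's highest occupied orbital and C4 would be unhindered. C1-N7 should be the longer bond because it would reach the substituted carbon. Behind the coordinates and energies stands OrbMol v2, which is a neural network potential. The potential aims to copy ωB97M-V/def2-TZVPD. Geometries and energies both carry a correction from a small network trained on similar steps at the potential's target DFT level.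

What does the calculation find at the transition state? The computed structure shows lengths of 2.09 Å for C4-N9 and 2.14 Å for C1-N7 at the transition state. On the bond to the terminal carbon, the forecast of 2.12 Å for C4-N9 is 0.03 Å longer than the calculated value. The guess of 2.22 Å for C1-N7 is 0.08 Å longer than the calculated value.

Bond orders (Wiberg) and charges come from GFN2-xTB. The two forming bonds appear as C4-N9 with a bond order of 0.28 at the saddle and C1-N7 with a bond order of 0.28. The alkyne unit has C4-C1 with a bond order of 2.56. The azide chain has N9-N3 with a bond order of 1.42 and N3-N7 with a bond order of 2.09. Which partner gives up charge? The substrate has given up electron density at the saddle point, and the anisyl azide has taken up electron density at the saddle point.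

Now the energies. Values are gas-phase electronic energy, measured from the isolated molecules. The calculation shows a 13.9 kcal/mol barrier. The blind forecast of 19.0 kcal/mol for the barrier lies 5.1 kcal/mol over the calculated value. For the step as a whole, the computed result is a reaction energy of -75.8 kcal/mol between the isolated, relaxed molecules of both sides. One starting conformer stands behind the barrier.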